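Of the bonds to be made and broken in `CO[C:8](C)=[C:5]=O.FC(F)[CH:3]=[O:6]>>CO[C@@:8]1(C)[C:5](=O)[O:6][C@H:3]1C(F)F`, none breaks outright: C8-C3 forms, C5-O6 forms, C8-C5 drops to a single bond and C3-O6 drops to a single bond. As drawn, from left to right, this step is a [2+2] cycloaddition of a ketene with a carbonyl compound to a beta-lactone. The ketene, `CO[C:8](C)=[C:5]=O`, is a chain of three atoms joined by two double bonds: C8, C5 and a terminal oxygen atom. C8 carries a methoxy group and a methyl group and has no hydrogen. C5 carries nothing beyond its two double-bond partners. The carbonyl compound, `[O:6]=[CH:3]C(F)F`, is an aldehyde: C3 carries one hydrogen and a difluoromethyl group, and O6 is bonded to C3 alone. Each new bond links one atom of the ketene to one atom of the aldehyde, the carbon end C8 to the carbon C3 and the central carbon C5 to the oxygen O6. The fluorine atoms, the methoxy group and the methyl group stay where they are drawn, and the double bond from C5 to the terminal oxygen atom stands on both sides of the arrow. The product, `CO[C@@:8]1(C)[C:5](=O)[O:6][C@H:3]1C(F)F`, has a ring of four atoms, closed by the new bonds and running C8, C5, O6, C3. In it C5 is the carbonyl carbon of the lactone, and O6 is the ring oxygen. C8 and C3 are the two stereocentres of the product as drawn, each with a defined configuration. Electronic energies in the gas phase, barriers from the separated molecules; both levels on geometries from B3LYP-D3(BJ)/def2-SVP. This step's barrier reads 21.5 kcal/mol at B3LYP/def2-SVP and 14.8 kcal/mol at B3LYP-D3(BJ)/def2-SVP, a move by -6.7 kcal/mol. That move has a median of -5.8 kcal/mol in its class (357 steps computed alike) and runs from -7.6 kcal/mol to -4.4 kcal/mol in eight of ten: this step lies inside that span. For a next step of this class computed alike: add the class's median to the barrier at B3LYP/def2-SVP and allow for 1.8 kcal/mol: so near the sum came to the barrier at B3LYP-D3(BJ)/def2-SVP in eight of ten or more of these steps. For this step the sum is 15.7 kcal/mol and the barrier at B3LYP-D3(BJ)/def2-SVP 14.8 kcal/mol: 0.9 kcal/mol apart, within the allowance.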